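A: The forecaster could see the structures, the bonds that change, the level and the medium; it could not see any number of the calculation. The step as drawn is `C[S@+:5]([CH-:9]C#N)[CH:3]1CCC[CH2:2]1>>C[S:5][CH2:9]C#N.C1C[CH:3]=[CH:2]C1`.

B: Read me the structures before anything else.

A: The reactant holds a ring of five carbons. S5 bears a methyl group, the ring carbon C3 and C9, and it carries the positive formal charge. C9 carries the negative formal charge and the cyano group. C2 is the ring neighbour of C3 and holds H2. H2-C9 forms, while H2-C2 and C3-S5 break, and C2-C3 rises to a double bond. The step drawn here, read from left to right, is an alpha',beta elimination of a free sulfonium ylide over five centres, the ylide carbon taking the beta hydrogen, giving an alkene and a sulfide.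

B: What did the forecaster make of the energy?

A: The forecaster reasoned that neutral products would release a great deal of energy through charge neutralization. That driving force should pull the barrier down. It reasoned that the cyano group would make C9 a weaker base. The proton transfer should then need real progress. An eclipsed arrangement of H2 and S5 on the ring should also cost some energy. The forecaster concluded that these opposing effects would leave a barrier somewhere between the extremes.

B: And the geometry of the saddle point?

A: The forecaster pictured C3-S5 stretched past its normal length but not yet gone. H2 should stand between the two carbons, with its new bond to C9 partly made. The forecaster concluded that the transition state would be central.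

B: On to the calculation. Where does the hydrogen stand?

A: The path ends with H2-C9 at 1.10 Å at the product end of the path. The optimised saddle point has H2-C9 at 1.60 Å at the transition state. The forecast of 1.45 Å for H2-C9 turned out 0.15 Å too short. On the ring side, the path opens with H2-C2 at 1.10 Å at the reactant end of the path. H2-C9 at the transition state, 1.60 Å, is longer than H2-C2, 1.25 Å.

B: What about the bond to sulfur?

A: The path opens with C3-S5 at 1.89 Å at the reactant end of the path, and the saddle point has C3-S5 at 2.48 Å at the transition state. The forecast of 2.50 Å for C3-S5 turned out 0.02 Å too long, which counts as a hit.

B: Lengths alone leave open how far each bond has come. What do the bond orders say?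

A: The charges are IAO charges and the bond orders are of Wiberg's kind, in the IAO basis, at B3LYP-D3(BJ)/def2-SVP. The saddle point carries an H2-C9 bond order of 0.30 at the transition state, an H2-C2 bond order of 0.61 and a C3-S5 bond order of 0.36. The same point has a C2-C3 bond order of 1.29. In terms of progress, H2-C9 has covered 32% of the way to its product bond order, and C3-S5 has covered 56% of the way to its product bond order. The three forming and breaking bonds have made 41% of their change in bond order on average. The calculation assigns a synchronicity of 0.81 at the transition state. Along the path the bonds change in one stage. The blind forecast that the transition state would be central holds: this is a central transition state.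

B: How does the charge on sulfur and on its carbon neighbour look?

A: The sulfur shows S5 with a charge of 0.72 e at the reactant end of the path and S5 with a charge of 0.37 e at the transition state. Across the bond from it stand C9 with a charge of -0.63 e at the reactant end of the path and C9 with a charge of -0.47 e at the transition state.

B: That leaves the energy. How high is the climb?

A: The setting, unless another is named: electronic energy, ωB97M-V/def2-TZVP//B3LYP-D3(BJ)/def2-SVP, the gas phase, with a barrier measured from the reactant at its lowest located minimum. Overall the step comes to a -12.0 kcal/mol reaction energy in electronic energy between the separate, relaxed molecules of the two sides at ωB97M-V/def2-TZVP//B3LYP-D3(BJ)/def2-SVP in the gas phase. For the climb itself, level after level on the same structures (the saddle point and the minima on both sides, from B3LYP-D3(BJ)/def2-SVP), the barrier in electronic energy above the reactant at its lowest located minimum in the gas phase reads 15.7 kcal/mol at B3LYP-D3(BJ)/def2-SVP, 15.2 kcal/mol at B3LYP/6-31G(d), 16.2 kcal/mol at B3LYP-D3(BJ)/6-31G(d), 22.1 kcal/mol at ωB97X-D/6-311+G(d,p) and 26.0 kcal/mol at ωB97M-V/def2-TZVP. The blind forecast of 22.0 kcal/mol for the barrier in electronic energy above the reactant at its lowest located minimum at ωB97M-V/def2-TZVP//B3LYP-D3(BJ)/def2-SVP in the gas phase turned out 4.0 kcal/mol too low.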